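`[H]/N=[CH:8]/[NH:2]N/[CH:5]=[N:6]\C`

What sits on the reacting atoms as drawn? C8 carries one hydrogen and a double bond to a nitrogen that bears a hydrogen of its own, and its third bond goes to N2. N2 carries one hydrogen and is bonded onward to an unlabelled nitrogen, which also carries a hydrogen. That nitrogen is bonded to C5, and C5 carries one hydrogen and a double bond to N6. N6 bears a methyl group. The molecule is an open chain, and the step is drawn as `[H]/N=[CH:8]/[NH:2]N/[CH:5]=[N:6]\C>>[H]/N=[CH:8]/[N:6](C)[CH:5]1N[NH:2]1`.

Steps of two public data sets, computed anew, with the same pattern of forming, breaking and order-changing bonds between the same elements make up its class.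

Which bonds change? Two bonds form, N2-C5 and C8-N6, and one breaks, N2-C8. C5-N6 drops to a single bond. C8 passes from N2 to N6 in this step.

Which atoms take part at the saddle point? N2, C5, N6 and C8 are the reacting atoms, and there they form a ring of four atoms. The unlabelled nitrogen keeps its bonds to N2 and C5 and stands on none of the lists of change.

What is new in the product? A three-membered ring of one carbon and two nitrogens has closed. C5 and N2 are members of it: C5 bears a hydrogen and N6 outside the ring, and N2 bears its hydrogen. N6 now bears the methyl group, C5 and C8. C8 keeps its hydrogen and its double bond to the end nitrogen.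

The geometries come from B3LYP-D3(BJ)/def2-SVP; the barriers, electronic energies in the gas phase, count from the minimum at the reactant end of the path. -1.5 kcal/mol: by so much this step's barrier moves from B3LYP/def2-SVP, 81.8 kcal/mol, to B3LYP-D3(BJ)/def2-SVP, 80.3 kcal/mol. That move has a median of -0.6 kcal/mol in its class (101 steps computed alike) and runs from -1.7 kcal/mol to +0.2 kcal/mol in eight of ten: this step lies inside that span. The barrier at B3LYP/def2-SVP with the class's median added came within 1.1 kcal/mol of the barrier at B3LYP-D3(BJ)/def2-SVP in eight of ten or more of these steps: allow for as much on a next step of the class. On this step itself 81.8 kcal/mol with the median added gives 81.2 kcal/mol, 0.9 kcal/mol from the 80.3 kcal/mol at B3LYP-D3(BJ)/def2-SVP: within that allowance; taken as it is, the barrier at B3LYP/def2-SVP misses that at B3LYP-D3(BJ)/def2-SVP by 1.5 kcal/mol; this step is one of the 101 steps counted.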